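The drawing, `[CH:6]#[N+:2][CH2-:1].CC(C)(Cl)[CH:3]=[O:5]>>CC(C)(Cl)[C@@H:3]1[CH:6]=[N:2][CH2:1][O:5]1`, puts a carbon bearing a chlorine and two methyl groups directly on C3, the carbonyl carbon, which also carries one hydrogen and the doubly bonded O5. On the other side, C6 carries one hydrogen and is triply bonded to N2, which bears the formal positive charge, while C1, a methylene end on N2, bears the formal negative charge. C6-C3 and C1-O5 are the two bonds that form, C6-N2 drops to a double bond, and C3-O5 drops to a single bond. The product holds a five-membered ring. The step drawn here, read from left to right, is a 1,3-dipolar cycloaddition of a nitrile ylide to a carbonyl group. Partner A is `[CH:6]#[N+:2][CH2-:1]`, which bears C1, N2 and C6, and partner B is `CC(C)(Cl)[CH:3]=[O:5]`, which bears C3 and O5. Do the new bonds change in one stage, in what sequence, and which partner supplies the electrons?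

The optimised transition state has C6-C3 at 2.08 Å and C1-O5 at 2.58 Å at the transition state. For comparison, the closed ring has C6-C3 at 1.51 Å at the product end of the path, with C1-O5 at 1.43 Å. For the bonds themselves, the bond orders are of Wiberg's kind, in the IAO basis and the charges are IAO charges, at B3LYP-D3(BJ)/def2-SVP. How far has each one travelled? C6-C3 stands at 34% of its change in bond order at the transition state, while C1-O5 stands at 12% of its change in bond order. The carbonyl bond shows a C3-O5 bond order of 1.61. This is an early transition state. As for the sequence, along the path the bonds change in one stage, and along the path C6-C3 changes before C1-O5. What motion carries the system across the saddle point? The calculation locates a single imaginary frequency of 247i cm-1, and of the stretching of the two forming bonds in the imaginary mode, C6-C3 makes up 74%.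

Which partner supplies electrons? Partner A has given up 0.29 e of charge at the transition state, and partner B has taken up 0.29 e of charge at the transition state. Among the frontier orbitals, the gap from the HOMO of partner B to the LUMO of partner A at B3LYP-D3(BJ)/def2-SVP, 6.9 eV, is larger than the gap from the HOMO of partner A to the LUMO of partner B at B3LYP-D3(BJ)/def2-SVP, 4.4 eV.

Energies come in at this point: what follows is electronic energy with zero-point energy at ωB97M-V/def2-TZVP on geometries from B3LYP-D3(BJ)/def2-SVP in the gas phase, with each barrier counted from the complex of the two partners, wherever nothing else is named. What does it cost to bend each partner into shape? The electronic distortion energy of partner B at B3LYP-D3(BJ)/def2-SVP in the gas phase, 8.8 kcal/mol, is larger than that of partner A, 7.5 kcal/mol. Set against that cost stands an electronic interaction energy of -19.9 kcal/mol between the two distorted partners at the transition state at B3LYP-D3(BJ)/def2-SVP in the gas phase. How high is the climb from the complex? The calculation gives a barrier of 3.2 kcal/mol above the complex of the two partners, in electronic energy with zero-point energy at ωB97M-V/def2-TZVP//B3LYP-D3(BJ)/def2-SVP in the gas phase. Where does the step end? The path closes with a reaction energy of -53.6 kcal/mol between the minima at the two ends of the path, in electronic energy with zero-point energy at ωB97M-V/def2-TZVP//B3LYP-D3(BJ)/def2-SVP in the gas phase.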